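The question: which bonds change in `CO[C:1](=[CH2:9])[N-:8][N+:2]#[C:7]c1ccccc1>>CO[C:1]1=[N:8][N:2]=[C:7](c2ccccc2)[CH2:9]1`, and how far apart do two calculations place the barrier of this step?

As drawn, from left to right, this step is a 1,5-electrocyclisation of an N-vinyl nitrile imine.

The one bond to be made is C7-C9, and no bond is marked to break outright. C1-C9 drops to a single bond, N8-C1 rises to a double bond, and C7-N2, drawn as a triple bond, is drawn as a double bond on the right.

The reactant `[CH2:9]=[C:1]([N-:8][N+:2]#[C:7]c1ccccc1)OC` is an open chain of five reacting atoms, in the order C9, C1, N8, N2, C7. C9 is a methylene end, doubly bonded to C1. C1 bears the methoxy group and is singly bonded to N8. N8 carries the formal negative charge and is bonded to N2, which carries the formal positive charge. N2 is triply bonded to C7, and C7 bears the phenyl group. The atoms at the two ends of the chain are C9 and C7, so the new bond joins one end to the other.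

The product `CO[C:1]1=[N:8][N:2]=[C:7](c2ccccc2)[CH2:9]1` holds a new five-membered ring made of C1, N8, N2, C7 and C9, with two adjacent nitrogen atoms and with formal charges on neither of them. C9 is now a ring methylene between C1 and C7, C1 bears the methoxy group on a ring carbon, and C7 bears the phenyl group on a ring carbon.

The geometries come from B3LYP-D3(BJ)/def2-SVP; the barriers, electronic energies in the gas phase, count from the reactant at its lowest located minimum.

Between M06-2X/def2-TZVP and ωB97M-V/def2-TZVP this step's barrier moves by -4.7 kcal/mol: from 15.5 kcal/mol to 10.8 kcal/mol.

Eight of ten of the 52 steps of its class computed alike show a move between -5.1 kcal/mol and -3.7 kcal/mol, with a median of -4.8 kcal/mol: this step lies inside that span.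

Add the class's median to a barrier at M06-2X/def2-TZVP: in eight of ten or more of these steps the sum lay within 1.1 kcal/mol of the barrier at ωB97M-V/def2-TZVP; on a next step of the class allow for as much.

This step's own sum, 10.7 kcal/mol, misses its barrier at ωB97M-V/def2-TZVP by 0.1 kcal/mol: within the allowance; with nothing added the two barriers lie 4.7 kcal/mol apart; this step is itself among the 52 steps counted.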